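The case under discussion is drawn as `C[C@H]1[C@H]([N+](=O)[O-])[C@@:1]2(C)[N:9]=[N:4][C@@H:8]1[N:2]=[N:3]2>>C[C@H]1[C@H]([N+](=O)[O-])[C:1](C)=[N:9][N:4]=[CH:8]1.[N:2]#[N:3]`, and the groups can be read off at once: C1 bears a methyl group, C8 bears a hydrogen, and both are bridgehead carbons of a bicyclic skeleton. The ring carbon bonded to C1 carries the nitro group, and the ring carbon bonded to C8 carries a second methyl group. These two substituted carbons are bonded to each other and form one of three two-atom bridges between C1 and C8. The other two bridges are nitrogen pairs, N9 with N4 and N3 with N2, each pair doubly bonded as drawn. Every ring that runs through both bridgeheads has six atoms.

What does the product side demand? The pair N3 and N2 leaves as dinitrogen. For that, C1-N3 breaks and N2-C8 breaks, and these are the only two bonds that break. N3-N2 rises to a triple bond. The pair N9 and N4 stays in the ring, but its bonding is rewritten: C1-N9 rises to a double bond, C8-N4 rises to a double bond, and N4-N9 drops to a single bond. The bridge with the nitro and methyl groups has no bond among those that change. What remains is a six-membered ring of C1, N9, N4, C8 and the two substituted carbons.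

The two breaking bonds differ as drawn: C1-N3 ends at the carbon with the methyl group, N2-C8 at the carbon with the hydrogen. The structures alone leave open how the breaking of these two bonds is timed, and this discussion takes that question no further. How high is the barrier to this step?

Each number in a solvent rests on single points at the gas-phase geometries, in electronic energy at B3LYP-D3(BJ)/def2-SVP, and is set against the gas phase; the barrier is counted from the minimum at the reactant end of the path; up to 0.5 kcal/mol counts as about the same. For this step the calculation finds a barrier of 8.7 kcal/mol in the gas phase. Acetonitrile raises the barrier by 0.3 kcal/mol in the conductor-like model and raises it by 0.6 kcal/mol in SMD: the first counts as about the same as in the gas phase. Toluene raises the barrier by 0.2 kcal/mol in the conductor-like model and raises it by 0.3 kcal/mol in SMD: both count as about the same as in the gas phase. Acetonitrile and toluene leave the barrier about where the other does, 0.1 kcal/mol apart, both in the conductor-like model. Charges are IAO charges. The labelled atoms are the bridgeheads C1 and C8 and the four bridge nitrogens N2, N3, N4 and N9; at them C1-N3 and N2-C8 break, C1-N9 and C8-N4 rise to double bonds, N3-N2 rises to a triple bond, and N4-N9 drops to a single bond. The labelled atoms bear about as much charge, whatever its sign, at the transition state as at the reactant end of the path. In every 100 steps computed alike whose labelled atoms bear about as much charge, signs aside, at the transition state, acetonitrile in the conductor-like model lowers the barrier in 51, raises it in 16 and leaves it about the same in 33: this step belongs to the 33 with about the same barrier; in SMD acetonitrile raises this step's barrier.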